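`Clc1ccc([C:7]2=[CH:5][CH:2]=[CH:3][C@H:1]2[SiH3:9])cc1>>Clc1ccc([C:7]2([SiH3:9])[CH:1]=[CH:3][CH:2]=[CH:5]2)cc1`

`CO[C:7]1=[CH:5][CH:2]=[CH:3][C@@H:1]1[SiH3:9]>>CO[C:7]1([SiH3:9])[CH:5]=[CH:2][CH:3]=[CH:1]1`

Each of the two reactions drawn here, read from left to right, is a [1,5]-sigmatropic shift of a silyl group around a cyclopentadiene ring.

What stays the same in both reactions is the five-membered carbon ring and the silyl group on it. In the reactants of the 4-chlorophenyl member and the methoxy member alike, C1 is the saturated ring carbon, carrying a hydrogen and the silicon Si9, and C7 is its ring neighbour. The ring's two double bonds are drawn as C7-C5 and C2-C3. In both reactions the bond Si9-C7 forms and Si9-C1 breaks, which carries the silyl group over to the neighbouring ring carbon. The ring's bonding is redrawn in the same step: C7-C5 and C2-C3 each drop to a single bond, while C1-C3 and C5-C2 each rise to a double bond. The one group that is changed stands on C7, an atom that gains a bond. In the 4-chlorophenyl member, C7 bears a benzene ring, with chlorine on the carbon opposite the point of attachment. In the methoxy member, C7 bears an oxygen that carries a methyl group. Each product is again a cyclopentadiene, now with C7 as its saturated ring carbon, holding both the silyl group and the changed group.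

Every barrier below is an electronic energy at B3LYP-D3(BJ)/def2-SVP; each structure is the one optimised in the gas phase, with the solvent model added by a single-point calculation; the two barriers have the same kind of zero: the reactant at its lowest located minimum; two barriers that lie 1.0 kcal/mol or less apart count as too close to call.

The barriers in the gas phase are 17.2 kcal/mol for the 4-chlorophenyl member and 20.9 kcal/mol for the methoxy member; between the two lies a gap of 3.7 kcal/mol, the 4-chlorophenyl member being the lower.

For the 4-chlorophenyl member the barrier in a conductor-like polarizable continuum model of acetonitrile is 17.2 kcal/mol, for the methoxy member it is 20.9 kcal/mol; between the two lies a gap of 3.7 kcal/mol, the 4-chlorophenyl member being the lower.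

With the change of medium the 4-chlorophenyl member's barrier moves by 0.0 kcal/mol and the methoxy member's by 0.0 kcal/mol: taken as the methoxy member's barrier less the 4-chlorophenyl member's, the gap is +3.7 kcal/mol before the change and after, the same to the tenth.

Taking the counted pairs of the class together, 132 pairs of 107 reactions, barriers move by 0.1 kcal/mol in the median, gaps by 0.2 kcal/mol, each taken without its sign; in eight of ten pairs the gap moves by 0.5 kcal/mol at most; among the 98 pairs with a called gap in the gas phase the order is the same in the conductor-like model of acetonitrile for 95, the other way round for none and too close to call for 3; this pair is one of those counted.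

For a further pair of this class, the gap in the conductor-like model of acetonitrile is usually found within 0.5 kcal/mol of the gap in the gas phase; the barriers themselves move no further in this class: 0.1 kcal/mol in the median against 0.2 kcal/mol; these numbers leave aside how near the continuum model comes to the truth.

Here the gap moves by 0.0 kcal/mol, which is within the allowance of 0.5 kcal/mol; the pair's order holds: the 4-chlorophenyl member has the lower barrier in the gas phase and in the conductor-like model of acetonitrile.

How often such an estimate holds was counted on some computed cases of the class; for further cases it may hold less often.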